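In `FC(F)[CH2:3][OH:6].C[CH:8]=[O:5]>>FC(F)[CH:3]=[O:6].C[CH2:8][OH:5]`, which bonds have to be made and broken, and what barrier do I allow for?

As drawn, from left to right, this step is an uncatalysed transfer of two hydrogens from an alcohol to a carbonyl group.

Two bonds have to be made, H3-C8 and H6-O5, and two have to be broken, H3-C3 and O6-H6. Two others change their order: C3-O6 rises to a double bond, and C8-O5 drops to a single bond.

Now look at each molecule. On the left stands `[OH:6][CH2:3]C(F)F`, difluoroethanol, a primary alcohol with a chain of two carbons. C3 bears O6, two hydrogens and the neighbouring carbon, which carries two fluorines and one hydrogen. H3 is one of the two hydrogens on C3. O6 bears H6 and is otherwise bonded only to C3. The alcohol thus gives up one hydrogen from a carbon and one from an oxygen.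

Its partner is `C[CH:8]=[O:5]`, acetaldehyde. C8 bears a methyl group and one hydrogen and is doubly bonded to O5. O5 bears no hydrogen and has no other neighbour.

H3 passes from C3 to C8, and H6 passes from O6 to O5. The hydrogen taken from carbon ends on carbon, and the hydrogen taken from oxygen ends on oxygen. No bond between two carbons forms or breaks, and no bond of the fluorines or of the methyl group stands among the changes.

On the right stand `[O:6]=[CH:3]C(F)F`, difluoroacetaldehyde, in which C3 bears one hydrogen and a double bond to O6, and `C[CH2:8][OH:5]`, ethanol, in which C8 has gained H3 and O5 has gained H6.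

On geometries from B3LYP-D3(BJ)/def2-SVP throughout: electronic energies in the gas phase, with barriers from the separated molecules.

The barrier of this step: 23.6 kcal/mol at B3LYP-D3(BJ)/def2-SVP; 28.8 kcal/mol at B3LYP-D3(BJ)/def2-TZVP; the move, +5.2 kcal/mol.

For that change the class's median is +5.4 kcal/mol over 51 steps computed alike; eight of ten lie between +4.7 kcal/mol and +6.1 kcal/mol; this step lies inside that span.

Add the class's median to a barrier at B3LYP-D3(BJ)/def2-SVP: in eight of ten or more of these steps the sum lay within 0.7 kcal/mol of the barrier at B3LYP-D3(BJ)/def2-TZVP; on a next step of the class allow for as much.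

This step's own sum, 29.0 kcal/mol, misses its barrier at B3LYP-D3(BJ)/def2-TZVP by 0.2 kcal/mol: within the allowance; taken as it is, the barrier at B3LYP-D3(BJ)/def2-SVP misses that at B3LYP-D3(BJ)/def2-TZVP by 5.2 kcal/mol; this step is one of the 51 steps counted.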